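`CC[C:5]#[N+:1][CH2-:8].CC[CH:3]=[C:6](C)C`

Notes to self, reading this step off the drawing. The reacting part of the molecule with N1 is a chain of three heavy atoms: C5 carries an ethyl group, N1 stands between C5 and C8, and C8 is a methylene end. N1 has the formal plus charge and C8 the formal minus charge. The alkene is unsymmetrical: C3 carries an ethyl group and one hydrogen, while C6 carries two methyl groups.

The step as drawn: `CC[C:5]#[N+:1][CH2-:8].CC[CH:3]=[C:6](C)C>>CC[C:5]1=[N:1][CH2:8][C@@H:3](CC)[C:6]1(C)C`

The step drawn here, read from left to right, is a 1,3-dipolar cycloaddition of a nitrile ylide to an alkene.

The new bonds are C5-C6 and C8-C3, C6-C3 drops to a single bond, and C5-N1 drops from a triple to a double bond. That pairs C5 with the alkene carbon bearing the two methyl groups, and C8 with the alkene carbon bearing the ethyl group. The drawn product has a five-membered ring holding four carbons and one nitrogen. In that ring C6 keeps both methyl groups and sits next to C5, which keeps its ethyl group. C3 keeps its ethyl group and sits next to C8, and C8 is now a methylene group between N1 and C3. Both formal charges are gone from the product as drawn.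

Conventions for these notes: energies are given in electronic energy at B3LYP-D3(BJ)/def2-SVP in the gas phase and a barrier is counted from the complex of the two partners, unless something else is named. By bond order is meant the Wiberg bond order in the IAO basis.

Now along the path from the reactant end. Where does the transition state lie? 34% of the stretch of the path in which the bonds change lies before the transition state. For the pairs C5 with C6 and C8 with C3, the point at 34% of the stretch of the path in which the bonds change has an electronic energy at B3LYP-D3(BJ)/def2-SVP in the gas phase of 13.6 kcal/mol above the complex of the two partners, with 2.39 Å for C5-C6 (bond order 0.23), 2.53 Å for C8-C3 (0.24).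

How high is the barrier? The calculation gives a barrier of 13.6 kcal/mol at B3LYP-D3(BJ)/def2-SVP in the gas phase, in electronic energy, above the complex of the two partners for the step, and right beside it stands a barrier of 14.9 kcal/mol at ωB97M-V/def2-TZVP//B3LYP-D3(BJ)/def2-SVP in the gas phase, in electronic energy, above the complex of the two partners.

How far have the two forming bonds come at the transition state? The two forming bonds have made 24% of their change in bond order at the transition state, on average: by that measure (under 40% early, over 60% late) it is early; where it lies on the way, in per cent of the stretch, is another measure.

Do C5-C6 and C8-C3 change together or one after the other? Along the path C8-C3 and C5-C6 change together. C8-C3 and C5-C6 are about equally far along at the transition state. C5-C6 is half changed at 53% of the stretch of the path in which the bonds change, and C8-C3 is half changed at 52% of that stretch. The path has a single stage.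

Next, the atoms to look at are again C5, C6, C8 and C3. The point at 100% of the stretch of the path in which the bonds change has an electronic energy at B3LYP-D3(BJ)/def2-SVP in the gas phase of 46.1 kcal/mol below the complex of the two partners, with 1.74 Å for C5-C6 (bond order 0.89), 1.65 Å for C8-C3 (0.95).

The path goes on beyond the point at 100% of that stretch: the energy there is still 15.2 kcal/mol above the minimum at the product end of the path. The step comes with a -61.3 kcal/mol reaction energy at B3LYP-D3(BJ)/def2-SVP in the gas phase, in electronic energy, between the minima at the two ends of the path. With the geometries unchanged, a better level, ωB97M-V/def2-TZVP, gives this step a reaction energy of -70.6 kcal/mol.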